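Frontier orbital energies open this case, and they belong to the two molecules of the reaction `C[C:7](C)=[N+:5]([O-])[O-].CC(=O)C(C)(C)[CH:4]=[O:3]>>CC(=O)C(C)(C)[C@@H:4]([C:7](C)(C)[N+:5](=O)[O-])[O-:3]`. Partner A is `C[C:7](C)=[N+:5]([O-])[O-]`, which bears N5 and C7, and partner B is `CC(=O)C(C)(C)[CH:4]=[O:3]`, which bears O3 and C4. The step drawn here, read from left to right, is an addition of a nitronate to an aldehyde, the carbon-carbon step of the Henry reaction. A word on convention comes before any level is named: energies are given in electronic energy at ωB97M-V/def2-TZVP//B3LYP-D3(BJ)/ma-def2-SVP (with p functions on hydrogen) in a conductor-like polarizable continuum model of dimethyl sulfoxide, unless something else is named, and a barrier is counted from the separated molecules; the geometries were optimised in that medium too. The occupied frontier levels of the two molecules are the HOMO of partner A at -4.9 eV at B3LYP-D3(BJ)/ma-def2-SVP (with p functions on hydrogen) and the HOMO of partner B at -7.3 eV at B3LYP-D3(BJ)/ma-def2-SVP (with p functions on hydrogen). Their empty counterparts are the LUMO of partner A at 0.3 eV at B3LYP-D3(BJ)/ma-def2-SVP (with p functions on hydrogen) and the LUMO of partner B at -1.9 eV at B3LYP-D3(BJ)/ma-def2-SVP (with p functions on hydrogen). Which partner gives electrons to which? Of the two possible pairings, the gap from the HOMO of partner A to the LUMO of partner B at B3LYP-D3(BJ)/ma-def2-SVP (with p functions on hydrogen), 3.1 eV, is smaller than the gap from the HOMO of partner B to the LUMO of partner A at B3LYP-D3(BJ)/ma-def2-SVP (with p functions on hydrogen), 7.5 eV.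

Now the structures. C7 carries two methyl groups and a double bond to N5, which bears a positive formal charge and two oxygens with negative formal charges. C4 is the aldehyde carbon: it holds one hydrogen, O3, and a quaternary carbon with two methyl groups and an acetyl group. The drawing shows one new bond, C7-C4, and no bond that breaks. C7-N5 drops to a single bond, one bond from N5 to oxygen rises to a double bond, and C4-O3 drops to a single bond, leaving a negative formal charge on O3. How far has each of the three bonds C7-C4, C7-N5 and C4-O3 moved at the saddle point, and where between the two ends does that point lie?

The optimised saddle point has C7-C4 at 1.96 Å at the transition state, set beside C7-C4 at 1.67 Å at the product end of the path. For the next figures, bond orders are Wiberg bond orders in the IAO basis and charges are IAO charges, at B3LYP-D3(BJ)/ma-def2-SVP (with p functions on hydrogen). The saddle point carries C7-C4 with a bond order of 0.53 at the transition state, C7-N5 with a bond order of 1.08 and C4-O3 with a bond order of 1.42. C7-C4 stands at 65% of its change in bond order, and the transition state is late. As for the course of the path, the path runs in one stage.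

What charge do the two joining carbons carry along the way? The aldehyde carbon goes from 0.29 e on C4 at the reactant end of the path to 0.19 e on C4 at the transition state. Its partner goes from -0.01 e on C7 at the reactant end of the path to 0.01 e on C7 at the transition state.

What does it cost to bend each partner into shape? In this calculation, the electronic distortion energy of partner B at B3LYP-D3(BJ)/ma-def2-SVP (with p functions on hydrogen) in a conductor-like polarizable continuum model of dimethyl sulfoxide, 21.6 kcal/mol, is larger than that of partner A, 13.2 kcal/mol. Against that cost stands an electronic interaction energy of -30.4 kcal/mol between the two distorted partners at the transition state at B3LYP-D3(BJ)/ma-def2-SVP (with p functions on hydrogen) in a conductor-like polarizable continuum model of dimethyl sulfoxide.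

How high is the climb? The calculation gives a barrier in electronic energy above the separated molecules at ωB97M-V/def2-TZVP//B3LYP-D3(BJ)/ma-def2-SVP (with p functions on hydrogen) in a conductor-like polarizable continuum model of dimethyl sulfoxide that comes to 4.1 kcal/mol. What does the continuum do to that climb? Going from the gas phase to a conductor-like polarizable continuum model of dimethyl sulfoxide at B3LYP-D3(BJ)/ma-def2-SVP (with p functions on hydrogen), both on the geometries optimised in a conductor-like polarizable continuum model of dimethyl sulfoxide, in electronic energy, raises the barrier, counted from the separated molecules, by 18.9 kcal/mol. Where does the step end? Its balance is a -3.3 kcal/mol reaction energy in electronic energy between the separate, relaxed molecules of the two sides at ωB97M-V/def2-TZVP//B3LYP-D3(BJ)/ma-def2-SVP (with p functions on hydrogen) in a conductor-like polarizable continuum model of dimethyl sulfoxide.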